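I look at what is drawn: `O1[C@@H]([C@H]([C@@H]([C@H]([C@@H]1O[C@@H]1[C@@](C)([OH:4])[C@H]2COC([C@H](C)[C@H]2C1)=O)O)O)O)CO.c1c(cc[n+:2](c1)[C:7](C)=O)N(C)C.O=C(C)[O-:1]>>[C@H]12[C@@H]([C@]([O:4][C:7](C)=O)([C@@H](O[C@H]3[C@H](O)[C@@H](O)[C@H](O)[C@H](O3)CO)C2)C)COC(=O)[C@@H]1C.[OH:1]C(=O)C.c1c[n:2]ccc1N(C)C`. The change drawn is an acyl transfer from an acyl pyridinium ion to an alcohol, with a carboxylate taking the proton. The substrate carries the hydroxyl O4-H4 on a ring carbon that also bears a methyl group. That carbon has two further ring carbons as neighbours, so the alcohol is tertiary. One of those neighbours carries the sugar through an oxygen. C7 is the carbonyl carbon of the acetyl group, and it sits on N2, the positively charged ring nitrogen. O1 is an oxygen of the acetate, which bears the negative charge. I write down the changes. O4-C7 forms and H4-O1 forms. C7-N2 breaks and O4-H4 breaks.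

Now the forecast. The forecaster had the structures, the bonds that change, the method and what was asked, and no number. The forecaster reasoned that the ion pair would give up part of its electrostatic stabilisation as charge is redistributed. It expected O4 to approach C7 at some penalty beside the glycosyloxy substituent. The forecaster thought that this penalty would raise the barrier. The forecaster judged the acyl pyridinium a very strong electrophile. It reasoned that removing the proton during the attack would avoid any free alkoxide. The forecaster concluded that the barrier would come from the balance of these effects.

The forecaster reasoned that an alcohol would be a poor nucleophile until it had largely lost its proton. It argued that acetate would be basic in the gas phase. It expected H4 to be mostly on O1 in the transition state. It pictured H4 as shared with O4. The forecaster reasoned that pyridine would be an excellent leaving group, so C7-N2 should be clearly stretched. It thought that this bond should remain unbroken, since the new carbon-oxygen bond would be forming.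

I turn to the calculation. OrbMol v2 (a neural network potential) produced both energies and geometries. The potential was trained to match ωB97M-V with def2-TZVPD. A small network taught on similar steps at the potential's target DFT level corrected the electronic energies. Counting starts at the minimum at the start of the path, in gas-phase electronic energy; at the start of the path the molecules lie together as a single complex. I commit to the height: the step costs an 11.7 kcal/mol barrier. The blind guess of 15.0 kcal/mol for the barrier came out 3.3 kcal/mol too high. The step as a whole comes to a -14.0 kcal/mol reaction energy, from one end of the path to the other, with the products together as one complex. Only one starting conformer and arrangement of the partners was followed.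

Now the geometry. The attacking oxygen shows an O4-C7 length of 1.90 Å at the transition state. I set beside it an O4-C7 distance of 1.34 Å at the path's end. The hydroxyl gives O4-H4 at 1.01 Å at the reactant end of the path. Next to that I put an O4-H4 distance of 1.38 Å in the transition structure. Wiberg bond orders were computed with GFN2-xTB. I read O4-C7 with a bond order of 0.38 in the transition structure. Around the proton I find O4-H4 with a bond order of 0.22 and H4-O1 with a bond order of 0.61.

I stay with the proton. I note H4-O1 of length 0.98 Å at the path's end. The saddle point gives H4-O1 of length 1.08 Å in the transition state. The guess of 1.10 Å for H4-O1 turned out 0.02 Å too long.

That leaves the pyridine nitrogen. I read C7-N2 with a bond order of 0.84. I write down a C7-N2 distance of 1.45 Å at the start of the path. Beside it stands a C7-N2 distance of 1.52 Å in the transition state. The guess of 1.80 Å for C7-N2 was 0.28 Å too long. Electronic energies include no zero-point energy, while a hydrogen moves in this step. A hydrogen bond that is not drawn joins a hydroxyl hydrogen that stays on its atom to a carbonyl oxygen (one bond from C7) at all three points. Not drawn is a hydrogen bond at the end, from the former H4 to an ester oxygen. At the end of this path the pyridine has left the carbon; a shallow tetrahedral adduct on the way is not ruled out at the reference level.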